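What has to be made and broken in `COC(=O)c1ccc([C:10]2=[CH:5][CH2:6][CH:8]=[CH:9][CH2:11]2)cc1>>COC(=O)c1ccc(-[c:10]2[cH:5][cH:6][cH:8][cH:9][cH:11]2)cc1.[H][H]`? One bond has to form, H6-H11, and two have to break, H6-C6 and C11-H11. H6 is drawn on C6 and H11 on C11, and those two carbons stand opposite each other in the six-membered ring of the reactant. Neither of them carries the ring's substituent: that is C10, which holds the benzene ring with the ester group and stays bonded to it on the product side. The reactant's ring shows two double bonds as drawn, C5-C10 and C8-C9; the product's ring is drawn as an arene, and a molecule of dihydrogen stands beside it.

As drawn, from left to right, this step is a loss of dihydrogen from a cyclohexa-1,4-diene to an arene.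

A sceptic wants the conditions of any number stated. Where was the saddle point found? It and the minima on both sides were optimised at B3LYP-D3(BJ)/def2-SVP, and ωB97X-D/def2-SVP and ωB97X-D/6-311+G(d,p) enter as single points on those geometries. Three questions stand open. What does each change of level do to the barrier? How high is the barrier at each of the three levels? And what separates the two sides of the reaction at each of them? The terms have to be fixed ahead of any number: barriers are counted from the reactant at its lowest located minimum; unless something else is named they are given in electronic energy, in the gas phase, at B3LYP-D3(BJ)/def2-SVP.

Take the shifts in turn, beginning with the single point whose name differs from the geometry's level in the functional alone. Set against B3LYP-D3(BJ)/def2-SVP, ωB97X-D/def2-SVP//B3LYP-D3(BJ)/def2-SVP raises the barrier, counted from the reactant at its lowest located minimum, by 4.8 kcal/mol, both in electronic energy in the gas phase. Now the basis set changes as well. Set against B3LYP-D3(BJ)/def2-SVP, ωB97X-D/6-311+G(d,p)//B3LYP-D3(BJ)/def2-SVP raises the barrier, counted from the reactant at its lowest located minimum, by 4.9 kcal/mol, both in electronic energy in the gas phase.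

A shift still leaves open the size of the barrier itself. Starting from the level of the geometry, the calculation finds a 46.2 kcal/mol barrier in electronic energy above the reactant at its lowest located minimum at B3LYP-D3(BJ)/def2-SVP in the gas phase. The first single point comes to a 51.0 kcal/mol barrier in electronic energy above the reactant at its lowest located minimum at ωB97X-D/def2-SVP//B3LYP-D3(BJ)/def2-SVP in the gas phase. The second single point stands at a 51.0 kcal/mol barrier in electronic energy above the reactant at its lowest located minimum at ωB97X-D/6-311+G(d,p)//B3LYP-D3(BJ)/def2-SVP in the gas phase.

One question remains: what lies between the two sides of the reaction? For the level of the geometry, the computed value is a -1.6 kcal/mol reaction energy in electronic energy between the separate, relaxed molecules of the two sides at B3LYP-D3(BJ)/def2-SVP in the gas phase. The first single point yields a 2.9 kcal/mol reaction energy in electronic energy between the separate, relaxed molecules of the two sides at ωB97X-D/def2-SVP//B3LYP-D3(BJ)/def2-SVP in the gas phase. The second single point yields a 1.6 kcal/mol reaction energy in electronic energy between the separate, relaxed molecules of the two sides at ωB97X-D/6-311+G(d,p)//B3LYP-D3(BJ)/def2-SVP in the gas phase.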